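`Fc1cccc([N:1]=[N+:4]=[N-:9])c1.C/[CH:8]=[CH:7]/C=O`

Note to self on the ring where everything happens: at the saddle point the reacting atoms N1, N4, N9, C7 and C8 form a ring of five atoms, with the aldehyde's carbonyl group s-cis to the reacting C8-C7 double bond. The whole step is `Fc1cccc([N:1]=[N+:4]=[N-:9])c1.C/[CH:8]=[CH:7]/C=O>>C[C@H:8]1[N:1](c2cccc(F)c2)[N:4]=[N:9][C@@H:7]1C=O`.

Reading the structures. The azide `Fc1cccc([N:1]=[N+:4]=[N-:9])c1` carries the fluorophenyl group on N1; N4 is the middle nitrogen with the formal plus charge, N9 the end one with the formal minus charge. The partner `C/[CH:8]=[CH:7]/C=O` has the methyl group on C8 and the aldehyde group on C7. In the product `C[C@H:8]1[N:1](c2cccc(F)c2)[N:4]=[N:9][C@@H:7]1C=O` the aryl nitrogen is joined to the methyl-bearing carbon, and the end nitrogen to the carbon that holds the aldehyde. Two bonds form: N1-C8 is a new bond, and N9-C7 is a new bond. The bond C8-C7 drops to a single bond. The bond N1-N4 drops to a single bond as well. Both formal charges are gone in the product as drawn.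

All structures, saddle point and minima alike, were optimised at B3LYP-D3(BJ)/def2-SVP; the other levels are single points on them.

Open questions for later reading. How high is the barrier at the geometry's own level? What does each other level give for it, and which way does each shift go?

Convention before any energy: unless something else is named, an energy here is an electronic energy at B3LYP-D3(BJ)/def2-SVP in the gas phase, and a barrier is counted from the separated molecules. For the climb at the home level, the optimised structures yield a 12.1 kcal/mol barrier in electronic energy above the separated molecules at B3LYP-D3(BJ)/def2-SVP in the gas phase. The step ends with a reaction energy in electronic energy between the separate, relaxed molecules of the two sides at B3LYP-D3(BJ)/def2-SVP in the gas phase that comes to -23.5 kcal/mol.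

Now the other levels by name, one after another. The single point with the Minnesota name has a 21.3 kcal/mol barrier in electronic energy above the separated molecules at M06-2X/def2-TZVP//B3LYP-D3(BJ)/def2-SVP in the gas phase. Against the geometry's own level, in electronic energy in the gas phase, the change from B3LYP-D3(BJ)/def2-SVP to M06-2X/def2-TZVP//B3LYP-D3(BJ)/def2-SVP raises the barrier, counted from the separated molecules, by 9.1 kcal/mol. Its companion number is a reaction energy in electronic energy between the separate, relaxed molecules of the two sides at M06-2X/def2-TZVP//B3LYP-D3(BJ)/def2-SVP in the gas phase that comes to -23.3 kcal/mol.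

Next level: computed here is a 15.9 kcal/mol barrier in electronic energy above the separated molecules at PBE0-D3(BJ)/def2-TZVP//B3LYP-D3(BJ)/def2-SVP in the gas phase. As for the shift, in electronic energy in the gas phase, the change from B3LYP-D3(BJ)/def2-SVP to PBE0-D3(BJ)/def2-TZVP//B3LYP-D3(BJ)/def2-SVP raises the barrier, counted from the separated molecules, by 3.8 kcal/mol. Alongside stands a reaction energy in electronic energy between the separate, relaxed molecules of the two sides at PBE0-D3(BJ)/def2-TZVP//B3LYP-D3(BJ)/def2-SVP in the gas phase that comes to -25.9 kcal/mol.

Remaining level: the calculation finds an 18.6 kcal/mol barrier in electronic energy above the separated molecules at ωB97M-V/def2-TZVP//B3LYP-D3(BJ)/def2-SVP in the gas phase. It comes with a reaction energy in electronic energy between the separate, relaxed molecules of the two sides at ωB97M-V/def2-TZVP//B3LYP-D3(BJ)/def2-SVP in the gas phase that comes to -26.8 kcal/mol. For the shift, in electronic energy in the gas phase, the change from B3LYP-D3(BJ)/def2-SVP to ωB97M-V/def2-TZVP//B3LYP-D3(BJ)/def2-SVP raises the barrier, counted from the separated molecules, by 6.4 kcal/mol.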